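One bond has to be made and one broken in `CCC(=O)/[CH:5]=[CH:4]/[CH2:3][O:6][C:2](N(C)C)=[S:9]>>CCC(=O)[C@@H:5]([CH:4]=[CH2:3])[S:9][C:2](N(C)C)=[O:6]`: S9-C5 forms and O6-C3 breaks. C2 carries the dimethylamino group and stands between O6 and S9, while C5 carries the propanoyl group. C3-C4 rises to a double bond and C4-C5 drops to a single bond. In the same step, C2-O6 rises to a double bond and S9-C2 drops to a single bond. As drawn, from left to right, this step is a [3,3] rearrangement of an O-allylic thiono compound to the S-allylic thiolo compound, drawn as one step.

The saddle point and the minima on both sides were optimised at B3LYP-D3(BJ)/def2-SVP, and the other two levels are single points on those geometries. At the saddle point the reacting atoms C2, O6, C3, C4, C5 and S9 form a ring of six atoms, and this ring is a chair: its atoms lie roughly as in the chair form of cyclohexane, not as in its boat form. The non-reacting carbonyl group on C5 is s-cis, with its oxygen on the same side of its bond to C5 as the double bond C4-C5. How high is the barrier to this saddle point? What does each of the other levels give for it, and what for the energy of the step from end to end? By how much does each barrier differ from the one at the level of the geometry?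

The level is B3LYP-D3(BJ)/def2-SVP in the gas phase, the energies are given in electronic energy and a barrier is counted from the reactant at its lowest located minimum, unless something else is named. The climb to the saddle point comes out as a 28.4 kcal/mol barrier above the reactant at its lowest located minimum, in electronic energy at B3LYP-D3(BJ)/def2-SVP in the gas phase. Next comes a 32.2 kcal/mol barrier above the reactant at its lowest located minimum, in electronic energy at PBE0-D3(BJ)/def2-SVP//B3LYP-D3(BJ)/def2-SVP in the gas phase. The third entry for the same step is a 34.7 kcal/mol barrier above the reactant at its lowest located minimum, in electronic energy at ωB97M-V/def2-TZVP//B3LYP-D3(BJ)/def2-SVP in the gas phase.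

Where does the product stand against the reactant? The step comes with a reaction energy of -7.1 kcal/mol between the reactant and the product, each at its lowest located minimum, in electronic energy at B3LYP-D3(BJ)/def2-SVP in the gas phase. Next comes a reaction energy of -7.0 kcal/mol between the reactant and the product, each at its lowest located minimum, in electronic energy at PBE0-D3(BJ)/def2-SVP//B3LYP-D3(BJ)/def2-SVP in the gas phase. The third entry is a reaction energy of -9.2 kcal/mol between the reactant and the product, each at its lowest located minimum, in electronic energy at ωB97M-V/def2-TZVP//B3LYP-D3(BJ)/def2-SVP in the gas phase.

What remains is the distance of each barrier from the one at the level of the geometry, taken in the same order. Going from B3LYP-D3(BJ)/def2-SVP to PBE0-D3(BJ)/def2-SVP//B3LYP-D3(BJ)/def2-SVP, in electronic energy in the gas phase, raises the barrier, counted from the reactant at its lowest located minimum, by 3.8 kcal/mol. Likewise, going from B3LYP-D3(BJ)/def2-SVP to ωB97M-V/def2-TZVP//B3LYP-D3(BJ)/def2-SVP, in electronic energy in the gas phase, raises the barrier, counted from the reactant at its lowest located minimum, by 6.3 kcal/mol.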